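I start from the bonds that have to be broken and made, and the atom labels in this drawing name them: `Brc1ccc(-[c:8]2[n:7][n:3][n:6](-c3ccccc3)[n:2]2)cc1>>Brc1ccc([C:8]#[N+:2][N-:6]c2ccccc2)cc1.[N:7]#[N:3]`.

As drawn, from left to right, this step is a loss of dinitrogen from a 2-substituted tetrazole to a nitrile imine.

Two bonds break, C8-N7 and N6-N3. The reactant, `Brc1ccc(-[c:8]2[n:7][n:3][n:6](-c3ccccc3)[n:2]2)cc1`, holds a ring of five atoms, one carbon and four nitrogens, and both of these bonds belong to that ring. Cutting them opens the ring in two places and releases a unit of two atoms, N3 and N7. No pair of atoms gets a bond where the reactant had none; the new bonds in the drawing are new types of bond between atoms that were already joined. Between N3 and N7, a ring bond becomes the triple bond of dinitrogen, `N#N`, a small molecule of two atoms with nothing attached to it. Between C8 and N2, a ring bond becomes the carbon-nitrogen triple bond of the organic product, `Brc1ccc([C:8]#[N+:2][N-:6]c2ccccc2)cc1`. That product is an open chain of C8, N2 and N6, with an aryl group at each end. C8 carries a bromophenyl group, its bromine para to the point of attachment, and N6 carries a plain phenyl group. The reactant is drawn with no formal charges, while the open chain has a formal plus charge on N2 and a formal minus charge on N6.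

Everything here is at B3LYP-D3(BJ)/def2-SVP in the gas phase, the geometries and harmonic frequencies too; throughout this class one molecule becomes two; for both reaction energies the reactant side's energy is taken off the product side's: a difference between the separate, relaxed molecules of the two sides; 298.15 K, every species an ideal gas at 1 atm.

This step has an electronic reaction energy of 22.2 kcal/mol; in free energy it stands at 5.1 kcal/mol: a correction of -17.1 kcal/mol.

By itself the entropy term is -13.8 kcal/mol: each of the two products has translation and rotation of its own, where the one reactant had a single share; beside the entropy term stands -3.3 kcal/mol of zero-point energy and thermal enthalpy.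

Over 8,144 computed steps of every class in which one molecule becomes two (up to 24 non-hydrogen atoms), -15.1 kcal/mol is the median correction, and from -17.1 kcal/mol to -13.3 kcal/mol lie four in five; a step of an unknown class can go by this: take 15.1 kcal/mol off its electronic reaction energy, give or take 2.0 kcal/mol. The margin is too narrow for some kinds of splitting, though, which take off about 18 kcal/mol.

Set apart as this class, 274 counted steps show a median correction of -16.5 kcal/mol, with -17.2 kcal/mol to -15.7 kcal/mol for four in five; the step told here stands inside that range.

Knowing the class sharpens the estimate: take 16.5 kcal/mol off the electronic reaction energy of a further step to reach the one in free energy, margin 0.8 kcal/mol, that range's farthest reach from its median; a margin here is on the correction alone, not on the reaction energy's own accuracy.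

Worked on this step, the rule by the count of molecules gives 7.1 kcal/mol; computed: 5.1 kcal/mol; 2.0 kcal/mol apart, inside the count's margin of 2.0 kcal/mol.

With the class's median instead, 22.2 kcal/mol less 16.5 kcal/mol makes 5.7 kcal/mol, 0.6 kcal/mol away from the computed 5.1 kcal/mol, inside the class's margin of 0.8 kcal/mol; here the class's rule comes nearer.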